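A: The forecaster's first thought on seeing `OC1=C(C(c2c(C1=O)cccc2)=O)C[N:5](C1CCCC1)CCC[CH2:3][Br:1]>>c1cc2C(=O)C(=C(C(c2cc1)=O)C[N+:5]1([CH2:3]CCC1)C1CCCC1)O.[Br-:1]` was that charge would separate between the neutral reactant and the ion pair, and that nothing in the gas phase would ease it.

B: What class of step is that?

A: The change drawn is a displacement of bromide by an amine of the same chain, which closes a ring.

B: What did the forecaster make of N5?

A: The forecaster reasoned that N5 would be somewhat less nucleophilic, because the electron-poor ring would withdraw density inductively. It expected a weak contact between the hydroxy group and N5 in the reactant. Giving up that contact should raise the barrier.

B: Was anything expected to pull the other way?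

A: The forecaster judged the five-membered closure favourable. Only a few rotors should freeze in it. The hydroxy group and the quinone could stabilise the departing bromide and the growing positive charge at the saddle point. The large molecule should add some internal polarisation as well.

B: And the geometry?

A: The forecaster pictured a charge-separated transition state with the carbon-bromine bond strongly stretched. The tether should bend the nitrogen-carbon-bromine angle below linear and keep the forming bond a little long.

B: Now to the calculation. What kind of numbers do we have?

A: Both energies and geometries stem from OrbMol v2 (a neural network potential). The zero is the starting minimum, with gas-phase electronic energy.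

B: How high is the climb?

A: The computed step has a barrier of 26.4 kcal/mol. The blind guess of 24.0 kcal/mol for the barrier lay 2.4 kcal/mol too low. The barrier rests on a single initial conformer.

B: And the two sides of the step?

A: Here the computation returns a reaction energy that comes to -2.0 kcal/mol between the two end minima, the products lying together as an ion pair.

B: What about the new bond, N5-C3?

A: Bond orders are Wiberg's, from GFN2-xTB. The product has N5-C3 measuring 1.52 Å at the path's product end. The saddle point shows an N5-C3 bond order of 0.39 at the transition state and N5-C3 measuring 2.02 Å at the transition state. The forecast of 2.08 Å for N5-C3 turned out 0.06 Å too long.

B: And the bond to bromine, C3-Br1?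

A: The reactant has a C3-Br1 separation of 1.95 Å at the start of the path. The saddle point shows a C3-Br1 bond order of 0.46 in the transition structure and C3-Br1 measuring 2.52 Å in the transition structure. The guess of 2.60 Å for C3-Br1 lay 0.08 Å too long. The potential imitates ωB97M-V with def2-TZVPD.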